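`N[C:4](=O)[OH:7].C=[C:5]=[CH:8]C`

Which of the bonds C5-C4, C8-O7, C4-O7 and C8-C5 have to be made or broken in `N[C:4](=O)[OH:7].C=[C:5]=[CH:8]C>>C=[C:5]([C:4](N)=O)[CH:8](C)[OH:7]`? The class of this step gathers steps that start from two molecules, drawn from a public data set and recomputed alike, in each of which, as here, a carbon-carbon bond forms, a carbon-oxygen bond forms, a carbon-oxygen bond breaks and a carbon-carbon double bond becomes a single bond. Of a structure only the changing bonds, and which of them have an atom in common, decide on membership; 10 non-hydrogen atoms is the largest member's size. What are the two molecules you start from? On the left you have carbamic acid: its carbon C4 carries an amino group, a carbonyl oxygen and the hydroxyl oxygen O7. Beside it you have an allene: its central carbon C5 has one double bond to a methylene end and another to C8, and C8 bears a methyl group and one hydrogen. Which bond does what? C4-O7 breaks, and C8-O7 forms, joining the hydroxyl oxygen to the methyl-bearing end of the allene. C5-C4 forms, linking the carbon of the acid to the central allene carbon, and C8-C5 drops to a single bond. How are the reacting atoms arranged at the saddle point? There C4, C5, C8 and O7 form a ring of four atoms. And what do you hold in the product? C4 is now the carbon of an amide group, C5 bears that amide carbon, C8 and a methylene end, and C8 is an alcohol carbon bearing O7, a methyl group and one hydrogen. Counted from the separated molecules: electronic energies, gas phase, geometries from B3LYP-D3(BJ)/def2-SVP throughout. From M06-2X/def2-TZVP to ωB97M-V/def2-TZVP this step's barrier goes from 65.0 kcal/mol to 61.5 kcal/mol: by -3.5 kcal/mol. Its class, 179 steps computed alike, has a median of -2.8 kcal/mol for that change, with eight of ten from -4.1 kcal/mol to -1.7 kcal/mol: this step lies inside that span. For a next step computed alike expect the barrier at ωB97M-V/def2-TZVP within 1.3 kcal/mol of its barrier at M06-2X/def2-TZVP plus the class's median: in the class itself that held for eight of ten or more of the steps. With nothing added this step's barriers at M06-2X/def2-TZVP and at ωB97M-V/def2-TZVP lie 3.5 kcal/mol apart; with the median added the sum reads 62.2 kcal/mol and misses by 0.7 kcal/mol: within the allowance. This step belongs to the 179 steps counted.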